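What happens to the barrier of `[CH3:3][OH:5].C[C:8](C)=[N:9]c1c(F)c(F)c(F)c(F)c1F>>[CH2:3]=[O:5].C[CH:8](C)[NH:9]c1c(F)c(F)c(F)c(F)c1F` when the pentafluorophenyl ring on N9 is exchanged for the 3-pyridyl ring of `C[C:8](C)=[N:9]c1cccnc1`, and what happens to the bonds at the transition state?

The structures show where the exchange sits. In `C[C:8](C)=[N:9]c1c(F)c(F)c(F)c(F)c1F` the ring bears five fluorine atoms and is bound directly to N9. The other end of the double bond, C8, carries two methyl groups. The second reactant, `[CH3:3][OH:5]`, offers H3 on C3 and H5 on O5. As drawn, H3-C8 and H5-N9 form, while H3-C3 and O5-H5 break. C3-O5 rises to a double bond and C8-N9 drops to a single bond. The varied group therefore stands on an atom that gains a bond, next to C8, the atom that gains the other one.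

From these structures the forecaster reasoned that an electron-withdrawing ring on N9 would make C8 a better acceptor for H3. It thought that the arrival of H3 at C8 would be the more demanding part of the transfer. The pentafluorophenyl ring was thought to withdraw more strongly than the 3-pyridyl ring and should activate C8 more. The forecaster argued that a less basic N9 would resist the arrival of H5. The forecaster judged that cost to be smaller than the gain at C8. The forecaster concluded that the pentafluorophenyl member would have the lower barrier and guessed a size for the gap.

The level is ωB97M-V/def2-TZVP//B3LYP-D3(BJ)/def2-SVP in the gas phase and the energies are given in electronic energy, unless something else is named; a barrier is counted from the separated molecules. The blind forecast that the pentafluorophenyl member would have the lower barrier does not hold: the barrier in electronic energy above the separated molecules at ωB97M-V/def2-TZVP//B3LYP-D3(BJ)/def2-SVP in the gas phase for the 3-pyridyl member, 30.6 kcal/mol, is lower than that for the pentafluorophenyl member, 34.8 kcal/mol. On the size of the gap, the blind forecast of 2.0 kcal/mol for the gap by which the pentafluorophenyl member would lie below the other, both barriers taken in electronic energy above the separated molecules at ωB97M-V/def2-TZVP//B3LYP-D3(BJ)/def2-SVP in the gas phase, came out 6.2 kcal/mol too large. For the exchange on N9, the barrier in electronic energy above the separated molecules at ωB97M-V/def2-TZVP//B3LYP-D3(BJ)/def2-SVP in the gas phase of the 3-pyridyl member lies 4.2 kcal/mol below that of the pentafluorophenyl member.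

Now the transition states. Bond orders are Wiberg bond orders in the IAO basis, at B3LYP-D3(BJ)/def2-SVP. The ring stands on N9, and the bond to ask about next is H5-N9. The share of its change in bond order that H5-N9 has made at the transition state of the pentafluorophenyl member, 65%, is smaller than that at the transition state of the 3-pyridyl member, 71%. In the methanol H5 is bound to O5, and the share of its change in bond order that O5-H5 has made at the transition state of the pentafluorophenyl member, 65%, is smaller than that at the transition state of the 3-pyridyl member, 72%. Within each member, the two bonds to H5 can be set against the bonds to H3. At the transition state of the pentafluorophenyl member, O5-H5 and H5-N9 are about equally far along, and H5-N9 is further along than H3-C8 at the transition state of the pentafluorophenyl member. O5-H5 and H5-N9 are about equally far along at the transition state of the 3-pyridyl member, and at the transition state of the 3-pyridyl member, H3-C8 is less advanced than H5-N9.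

H3 passes from C3 to C8. At the transition state of the pentafluorophenyl member, H3-C3 and H3-C8 are about equally far along, and at the transition state of the 3-pyridyl member, H3-C3 and H3-C8 are about equally far along. The two members are about the same in the mean share of their change in bond order that the four forming and breaking bonds have made, the share of its change in bond order that H3-C8 has made, the share of its change in bond order that H3-C3 has made and the synchronicity, all at the transition state. As for the position on the path, the transition state is central in both members.

The step ends at formaldehyde, `C=O`, with the amine `CC(C)Nc1c(F)c(F)c(F)c(F)c1F` or `CC(C)Nc1cccnc1`. For these two ends, the reaction energy in electronic energy between the separate, relaxed molecules of the two sides at ωB97M-V/def2-TZVP//B3LYP-D3(BJ)/def2-SVP in the gas phase for the pentafluorophenyl member, 0.6 kcal/mol, and that for the 3-pyridyl member, 0.3 kcal/mol, are about the same.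

One pair of barriers remains, taken from the method used for the geometries. The barrier in electronic energy above the separated molecules at B3LYP-D3(BJ)/def2-SVP in the gas phase for the 3-pyridyl member, 19.2 kcal/mol, is lower than that for the pentafluorophenyl member, 23.5 kcal/mol.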